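`COC(=O)[N-:2]/[N+:6](C)=[N:1]/C.COC(=O)[CH:5]=[CH2:9]`

One group is swapped, and it sits on C5: the alkene partner carries a methoxycarbonyl group there in `COC(=O)[CH:5]=[CH2:9]` and an acetoxy group there in `CC(=O)O[CH:5]=[CH2:9]`. The group is joined to C5 through carbon in the first case and through oxygen in the second. The other partner is the same in both reactions, `COC(=O)[N-:2]/[N+:6](C)=[N:1]/C`: N2 carries an ester group of its own, while N6 and N1 each carry a methyl group.

Two new bonds form in the same step, N1-C5 and N2-C9. As drawn, N1-N6 and C5-C9 each drop to a single bond. Both products carry a five-membered ring with three nitrogens in a row. The swapped group therefore stands directly on an atom that gains a bond, and C9, the methylene end, stands next to that atom.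

What does the swap do to the barrier? Does the bond at C5 feel it, the bond at C9, or both? And where does the step end?

Energies come first, and energies are given in electronic energy at ωB97M-V/def2-TZVP//B3LYP-D3(BJ)/def2-SVP in the gas phase, unless something else is named, and a barrier is counted from the separated molecules. The members are compared by their endo transition states, and the exo ones are left out. In the calculation, from the methoxycarbonyl member to the acetoxy member the barrier in electronic energy above the separated molecules at ωB97M-V/def2-TZVP//B3LYP-D3(BJ)/def2-SVP in the gas phase goes up by 12.9 kcal/mol, from 2.6 kcal/mol to 15.5 kcal/mol.

Now for the two transition states, where the bond orders are of Wiberg's kind, in the IAO basis and the charges are IAO charges, at B3LYP-D3(BJ)/def2-SVP. Placed on the path, the transition state is early in both members.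

The group stands on C5. The bond to ask about next is N1-C5. The share of its change in bond order that N1-C5 has made at the transition state of the acetoxy member, 33%, is larger than that at the transition state of the methoxycarbonyl member, 23%. Then comes the bond at the methylene end, along with the nitrogen that makes it: the two members are about the same in the share of its change in bond order that N2-C9 has made and the charge on N2, all at the transition state. Setting the two new bonds against each other within one structure, at the transition state of the methoxycarbonyl member, N1-C5 is less advanced than N2-C9.

What sits on the reacting atoms? Start with the carbon that carries the group: the charge on C5 at the transition state of the methoxycarbonyl member, -0.24 e, is more negative than that at the transition state of the acetoxy member, 0.02 e. At the methylene end, the charge on C9 at the transition state of the methoxycarbonyl member, -0.17 e, is more positive than that at the transition state of the acetoxy member, -0.25 e. On the nitrogen that meets C5, the charge on N1 at the transition state of the methoxycarbonyl member, -0.16 e, is more positive than that at the transition state of the acetoxy member, -0.20 e.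

Where does each reaction finish? For the two ring products, the reaction energy in electronic energy between the separate, relaxed molecules of the two sides at ωB97M-V/def2-TZVP//B3LYP-D3(BJ)/def2-SVP in the gas phase for the methoxycarbonyl member, -43.7 kcal/mol, is higher than that for the acetoxy member, -49.4 kcal/mol.

The calculation holds a second pair of barriers as well: the barrier in electronic energy above the separated molecules at B3LYP-D3(BJ)/def2-SVP in the gas phase for the methoxycarbonyl member, -5.0 kcal/mol, is lower than that for the acetoxy member, 5.9 kcal/mol.

Does the share of change in N1-C5 go along with the barrier in this pair?

In this pair the lower barrier in electronic energy above the separated molecules at ωB97M-V/def2-TZVP//B3LYP-D3(BJ)/def2-SVP in the gas phase goes with the smaller share of its change in bond order that N1-C5 has made at the transition state.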